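`N#Cc1cnc(-c2ccc([CH2:2][N:3]3[CH2:5][CH2:4][CH:1]([n:7]4c(=O)[nH]c5ccccc54)[CH2:8][CH2:6]3)cc2)c(-c2ccccc2)c1`

Begin at the far end of the drawing, at the pyridine ring that carries the nitrile and a phenyl group. A benzene ring bonded to that pyridine leads through the methylene carbon C2 to N3. N3 belongs to the saturated ring C5-C4-C1-C8-C6-N3, and this ring is the moving part. At C1 it bears N7 of a urea ring fused to benzene. No bond forms or breaks: this is a piperidine ring leaving its chair. N7 on C1 is equatorial and C2 on N3 is equatorial in the starting chair. Coordinates and energies rest on a neural network potential, OrbMol v2. A chair lies at the start and a boat-like form at the end.

The forecaster, given only the drawing and the motion, treated the ring as a plain saturated carbon ring and started from that parent's familiar cost of crossing a half-chair-like crest, where several ring torsions come close to eclipsing. It judged that N3, with a lone pair in place of a hydrogen, offered fewer eclipsing contacts and could flatten or invert on the way, which would shave a little off the crest. The urea group on C1 and the benzyl group on N3 both began equatorial and could stay roughly pseudo-equatorial in a twist-boat, so neither seemed likely to add much strain. The carbonyl and the aromatic edge rubbed against the hydrogens on C4 and C8, but rotation about C1-N7 looked able to relieve that contact. In the gas phase, it reasoned, the boat-like shape brought C1 and N3 nearer across the ring, and a faint dispersion contact between the large groups might ease the end state, while the distant cyanopyridine and phenyl portion stayed a spectator. It therefore settled on a barrier a little below the parent's and an end state some way above the start.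

What does the motion cost? Barriers start from the first minimum, in gas-phase electronic energy. The calculation returns a barrier of 11.6 kcal/mol. One initial conformer lies behind the barrier. The guess for the barrier, 10.0 kcal/mol, was 1.6 kcal/mol too low. The end lies 6.9 kcal/mol above the start. On the end minus the start the forecaster named 5.2 kcal/mol, which is 1.7 kcal/mol too low. The step also carries a return barrier of 4.7 kcal/mol. The potential imitates ωB97M-V with def2-TZVPD. At the saddle point the total of the bond angles around N3 comes to 347°; it is about 335° in the chair and about 345° in the boat-like form. The ring's puckering amplitude reads 0.57 Å at the transition state, against 0.59 Å in the chair and 0.72 Å in the boat-like form. The inverted chair lies beyond this step and was not calculated.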